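`N#CC[N:7]=[N+:5]=[N-:6].CC(=O)O[CH:1]=[C:8](C)C>>CC(=O)O[C@@H:1]1[N:6]=[N:5][N:7](CC#N)[C:8]1(C)C`

`N#CC[N:7]=[N+:5]=[N-:6].COC(=O)[CH:1]=[C:8](C)C>>COC(=O)[C@@H:1]1[N:6]=[N:5][N:7](CC#N)[C:8]1(C)C`

Each of the two reactions drawn here, read from left to right, is a 1,3-dipolar cycloaddition of an azide to an alkene.

One change between the two drawings: the group on C1. The acetoxy member has an acetoxy group there, bound to C1 through its ester oxygen; the methoxycarbonyl member has a methoxycarbonyl group, bound to C1 through its carbonyl carbon. That makes the alkene an enol ester in the acetoxy member and an unsaturated ester in the methoxycarbonyl member. The rest of the alkene is the same in both: C1 has one hydrogen beside the changed group, and C8 has two methyl groups. The azide is also the same: a chain N7, N5, N6, with N5 formally positive, N6 formally negative, and N7 bonded to a methylene carrying a cyano group. In both reactions two bonds form, N7-C8 and N6-C1, and no bond breaks in the drawing. C8-C1 drops to a single bond, and N7-N5 drops to a single bond. The changed group therefore stands directly on C1, an atom of the new N6-C1 bond. Each product is a triazoline, a five-membered ring of C1, N6, N5, N7 and C8. The ring has a double bond between N5 and N6, the cyanomethyl group on N7, two methyl groups on C8, and on C1 the hydrogen and the changed group.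

The zero of both barriers is the separated molecules; no structure is optimised anew for either level: the geometries are those of B3LYP-D3(BJ)/def2-SVP; at 1.0 kcal/mol or less a gap counts as too close to call; every barrier below is an electronic energy in the gas phase.

At B3LYP-D3(BJ)/def2-SVP, the acetoxy member has a barrier of 13.7 kcal/mol and the methoxycarbonyl member one of 12.3 kcal/mol, a gap of 1.4 kcal/mol with the methoxycarbonyl member as the lower.

The barriers at B3LYP-D3(BJ)/def2-TZVP are 17.9 kcal/mol for the acetoxy member and 16.8 kcal/mol for the methoxycarbonyl member: the two lie 1.1 kcal/mol apart, and the methoxycarbonyl member has the lower barrier.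

The barriers move by +4.2 kcal/mol for the acetoxy member and by +4.5 kcal/mol for the methoxycarbonyl member between B3LYP-D3(BJ)/def2-SVP and B3LYP-D3(BJ)/def2-TZVP; the gap between the two, counted as the methoxycarbonyl member's barrier less the acetoxy member's, changes from -1.4 kcal/mol to -1.1 kcal/mol, by 0.3 kcal/mol.

Among 490 counted pairs that 505 reactions of the class form, a gap moves by 0.5 kcal/mol in the median where a barrier moves by 4.1 kcal/mol (sizes alone), and by 1.0 kcal/mol or less in eight pairs of ten; of the 278 pairs whose gap is called at B3LYP-D3(BJ)/def2-SVP, the order at B3LYP-D3(BJ)/def2-TZVP is the same in 234, the reverse in none and too close to call in 44; this pair is one of those counted.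

Where a further pair of the class comes in, the estimate of the gap at B3LYP-D3(BJ)/def2-TZVP is the gap at B3LYP-D3(BJ)/def2-SVP, to within 1.0 kcal/mol in eight cases of ten; the barriers themselves move at least twice as far: 4.1 kcal/mol in the median against 0.5 kcal/mol; these numbers are on the change of level alone, not on how true either level is.

Here the gap moves by 0.3 kcal/mol, which is within the allowance of 1.0 kcal/mol; and the order stands: the lower barrier is the methoxycarbonyl member's at B3LYP-D3(BJ)/def2-SVP and at B3LYP-D3(BJ)/def2-TZVP.

How often such an estimate holds was counted on some computed cases of the class; for further cases it may hold less often.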